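Student: How high is the barrier in `C[S:7]Cc1ccoc1.N#C[CH2:2][Br:6]>>C[S@@+:7](Cc1ccoc1)[CH2:2]C#N.[Br-:6]`, and what does its transition state look like?

Tutor: The forecaster pictured the lone pair of S7 attacking C2 from the side opposite Br6. As drawn, from left to right, this step is a bimolecular alkylation of a sulfide by an alkyl halide to a sulfonium salt. Partner A is `C[S:7]Cc1ccoc1`, which bears S7, and partner B is `N#C[CH2:2][Br:6]`, which bears C2 and Br6. Two bonds change: S7-C2 forms and C2-Br6 breaks. Now read the drawings with me. S7 carries a methyl group and a methylene that leads to a furan ring, while C2 carries the cyano group and Br6. On the product side S7 bears a positive charge, and the bromine has left as bromide.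

The forecaster reasoned that the cyano group would make C2 more electrophilic. It reasoned that bromide would be a good leaving group. The sulfur was thought to be a reasonable nucleophile but nothing exceptional. The forecaster concluded that the barrier would lie below that of a plain primary alkyl bromide with a sulfide. For the transition state one would expect a symmetric-looking arrangement, with C2-Br6 stretched beyond its normal length and S7-C2 still long. Breaking and forming should be about equally advanced, so the forecaster concluded that the transition state would be central.

Now we turn to the calculation and take one item at a time. What do the orbitals of the two partners offer each other? The computed set includes the HOMO of partner A at -6.3 eV at B3LYP-D3(BJ)/ma-def2-SVP (with p functions on hydrogen) and the LUMO of partner B at -1.8 eV at B3LYP-D3(BJ)/ma-def2-SVP (with p functions on hydrogen). Pair each occupied orbital with the empty one of the other partner. The gap from the HOMO of partner B to the LUMO of partner A at B3LYP-D3(BJ)/ma-def2-SVP (with p functions on hydrogen), 8.0 eV, is larger than the gap from the HOMO of partner A to the LUMO of partner B at B3LYP-D3(BJ)/ma-def2-SVP (with p functions on hydrogen), 4.5 eV.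

What kind of path do the two molecules follow? The path has a single stage. Its saddle point carries a single imaginary frequency of 413i cm-1. S7-C2 makes up 53% of the stretching of the two forming and breaking bonds in the imaginary mode, and C2-Br6 makes up 47% of the stretching of the two forming and breaking bonds in the imaginary mode. The atoms S7, C2 and Br6 form an angle S7-C2-Br6 of 171° at the transition state.

We take the two changing bonds one at a time, each with a distance to compare against. For S7-C2 the reference is an S7-C2 distance of 1.83 Å at the product end of the path. The optimised structure then has an S7-C2 distance of 2.46 Å at the transition state. The forecast of 2.35 Å for S7-C2 is 0.11 Å shorter than the calculated value and counts as a hit. For the other bond the reference is a C2-Br6 distance of 1.98 Å at the reactant end of the path. The same optimised structure shows a C2-Br6 distance of 2.51 Å at the transition state. The forecast of 2.45 Å for C2-Br6 is 0.06 Å shorter than the calculated value and counts as a hit.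

Distances are one measure, and there is a second one. For that measure, by bond order is meant the Wiberg bond order in the IAO basis, by charge the IAO charge, at B3LYP-D3(BJ)/ma-def2-SVP (with p functions on hydrogen). The structure shows S7-C2 with a bond order of 0.39 at the transition state and C2-Br6 with a bond order of 0.43. S7-C2 stands at 41% of its change in bond order, and C2-Br6 stands at 56% of its change in bond order. The two forming and breaking bonds have made 48% of their change in bond order on average, with a synchronicity of 0.84 at the transition state. On the look of the transition state, the blind forecast that the transition state would be central holds: this is a central transition state. Between the partners, partner A has given up 0.42 e of charge at the transition state.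

What does that structure cost? We need one convention here, so take it slowly. The level is ωB97M-V/def2-TZVP//B3LYP-D3(BJ)/ma-def2-SVP (with p functions on hydrogen) in a conductor-like polarizable continuum model of acetonitrile and the energies are given in enthalpy, unless something else is named; a barrier is counted from the separated molecules; the geometries were optimised in that medium too. Start with the price of bending each molecule into shape. The electronic distortion energy of partner B at B3LYP-D3(BJ)/ma-def2-SVP (with p functions on hydrogen) in a conductor-like polarizable continuum model of acetonitrile, 25.3 kcal/mol, is larger than that of partner A, 0.4 kcal/mol. Against that cost stands an electronic interaction energy of -16.1 kcal/mol between the two distorted partners at the transition state at B3LYP-D3(BJ)/ma-def2-SVP (with p functions on hydrogen) in a conductor-like polarizable continuum model of acetonitrile. The 0.4 kcal/mol of electronic energy to distort partner A, the 25.3 kcal/mol of electronic energy to distort partner B and the electronic interaction energy of -16.1 kcal/mol between them add up to the barrier of 9.6 kcal/mol in electronic energy above the separated molecules at B3LYP-D3(BJ)/ma-def2-SVP (with p functions on hydrogen) in a conductor-like polarizable continuum model of acetonitrile.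

Two energies remain, and both are in enthalpy. The whole step comes with a -1.3 kcal/mol reaction energy in enthalpy between the separate, relaxed molecules of the two sides at ωB97M-V/def2-TZVP//B3LYP-D3(BJ)/ma-def2-SVP (with p functions on hydrogen) in a conductor-like polarizable continuum model of acetonitrile. For the climb you asked about, the calculation gives a barrier in enthalpy above the separated molecules at ωB97M-V/def2-TZVP//B3LYP-D3(BJ)/ma-def2-SVP (with p functions on hydrogen) in a conductor-like polarizable continuum model of acetonitrile that comes to 19.3 kcal/mol. The blind forecast of 19.0 kcal/mol for the barrier in enthalpy above the separated molecules at ωB97M-V/def2-TZVP//B3LYP-D3(BJ)/ma-def2-SVP (with p functions on hydrogen) in a conductor-like polarizable continuum model of acetonitrile lies 0.3 kcal/mol under the calculated value and counts as a hit.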